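Question: for the addition of `N#C[C:4]#[N+:5][O-:3]` to `O=C1C=CC(=O)[C:8](Br)=[CH:1]1`, what does "the barrier" mean, and which numbers can stand for it?

The bonds change within a ring of five atoms: C4, N5 and O3 of the first molecule, C1 and C8 of the second. The labelled reaction is `N#C[C:4]#[N+:5][O-:3].O=C1C=CC(=O)[CH:1]=[C:8]1Br>>N#C[C:4]1=[N:5][O:3][C@:8]2(Br)C(=O)C=CC(=O)[C@H:1]12`. Two bonds form, C4-C1 and O3-C8. As drawn, C4-N5 drops to a double bond and C1-C8 drops to a single bond. C8 carries the bromine and C1 a hydrogen, and both stand next to a carbonyl group of the six-membered ring. The cyano group stays on C4. The product `N#C[C:4]1=[N:5][O:3][C@:8]2(Br)C(=O)C=CC(=O)[C@H:1]12` is a new five-membered ring joined to the six-membered ring along C1-C8.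

There is one saddle point for this step. How high does it lie, from where is the height counted, and what do other levels give on the same geometries?

The convention comes before any energy: barriers are counted from the separated molecules; unless something else is named they are given in electronic energy, in the gas phase, at ωB97M-V/def2-TZVP//B3LYP-D3(BJ)/def2-SVP. Under that convention the saddle point stands for a barrier of 13.4 kcal/mol in electronic energy above the separated molecules at ωB97M-V/def2-TZVP//B3LYP-D3(BJ)/def2-SVP in the gas phase.

Now the starting point of the count. From which other point can the height of the same saddle point be counted? For that second starting point the calculation finds a barrier of 17.0 kcal/mol in electronic energy above the complex of the two partners at ωB97M-V/def2-TZVP//B3LYP-D3(BJ)/def2-SVP in the gas phase. How far apart do the two zeros lie at the level of the geometry itself? The answer of the optimised structures is that counted from the complex of the two partners the barrier in electronic energy at B3LYP-D3(BJ)/def2-SVP in the gas phase is 5.2 kcal/mol higher than counted from the separated molecules. One caution: in a basis of this size each partner borrows the other's basis functions once the two are close, which lowers the complex and the transition state by a few kcal/mol against the separated molecules (basis-set superposition).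

Now the level of theory, with the geometries kept as they are. Side by side, on the geometries optimised at B3LYP-D3(BJ)/def2-SVP, the saddle point's and those of the minima on both sides, the barrier in electronic energy above the separated molecules in the gas phase comes to 9.8 kcal/mol at B3LYP-D3(BJ)/def2-SVP, 12.4 kcal/mol at B3LYP-D3(BJ)/def2-TZVP, 17.3 kcal/mol at M06-2X/def2-TZVP, 13.5 kcal/mol at ωB97X-D/def2-SVP and 13.4 kcal/mol at ωB97M-V/def2-TZVP. Each of these can also be quoted as a shift against the geometry's own level. For the change of basis alone, in electronic energy in the gas phase, the change from B3LYP-D3(BJ)/def2-SVP to B3LYP-D3(BJ)/def2-TZVP//B3LYP-D3(BJ)/def2-SVP raises the barrier, counted from the separated molecules, by 2.6 kcal/mol. For a change of functional in the same basis, in electronic energy in the gas phase, the change from B3LYP-D3(BJ)/def2-SVP to ωB97X-D/def2-SVP//B3LYP-D3(BJ)/def2-SVP raises the barrier, counted from the separated molecules, by 3.7 kcal/mol. For the remaining functional, in electronic energy in the gas phase, the change from B3LYP-D3(BJ)/def2-SVP to M06-2X/def2-TZVP//B3LYP-D3(BJ)/def2-SVP raises the barrier, counted from the separated molecules, by 7.5 kcal/mol.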